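Exam question: trace the reaction `c1ccc([N+:2]#[C-:9])nc1.CS[c:5]1[n:7][n:8][c:4](SC)[n:6][n:10]1>>CS[C@@:5]12[C:9](=[N:2]c3ccccn3)[C@@:4](SC)([N:8]=[N:7]1)[N:6]=[N:10]2` along its path, and state the height of its barrier and the place of its transition state.

Answer. On the left, C9 is the terminal carbon of the isocyanide group, and it carries the formal negative charge. Its only neighbour is N2, which carries the formal positive charge and is bonded in turn to a pyridine ring, at the ring carbon next to the ring nitrogen. The other partner is a six-membered ring of four nitrogens and two carbons. Its two carbons, C5 and C4, stand opposite each other, and each bears a methylthio group. C5 has N7 and N10 as ring neighbours; C4 has N8 and N6.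

On the right, C9 is bonded to both C5 and C4, so two bonds form, C9-C5 and C9-C4. C9 keeps N2 as a neighbour, now through a double bond, and the pyridine ring stays on N2. C5 and C4 each keep their methylthio group. Inside the old ring, C5-N7, C5-N10, C4-N8 and N6-C4 each drop to a single bond, while N8-N7 and N10-N6 each rise to a double bond. C5 and C4 are then joined by three bridges: C9 and the two pairs of nitrogen atoms.

The step drawn here, read from left to right, is a [4+1] cycloaddition of an isocyanide to a 1,2,4,5-tetrazine.

The charges are IAO charges and the bond orders are of Wiberg's kind, in the IAO basis. Unless the sentence names something else, read every energy as electronic energy at B3LYP-D3(BJ)/def2-SVP in the gas phase and every barrier as measured from the complex of the two partners.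

The atoms to watch on the path are C9, C5 and C4. At 2% of the stretch of the path in which the bonds change, the electronic energy at B3LYP-D3(BJ)/def2-SVP in the gas phase is 12.1 kcal/mol above the complex of the two partners, with C9-C5 at 2.57 Å (bond order 0.05), C9-C4 at 2.54 Å (0.05).

Where does the transition state lie? The transition state lies at 42% of the stretch of the path in which the bonds change. How far have the bond changes come there? Judged by how far the bond changes have come at the transition state, 46% on average (under 40% early, over 60% late), the transition state is central; the per cent of the stretch says where it lies on the way, which is another measure.

How high is the barrier? The climb comes out as a barrier of 25.3 kcal/mol above the complex of the two partners, in electronic energy at B3LYP-D3(BJ)/def2-SVP in the gas phase. Beside it stands a barrier of 26.7 kcal/mol above the complex of the two partners, in electronic energy at ωB97M-V/def2-TZVP//B3LYP-D3(BJ)/def2-SVP in the gas phase. Along the path the bonds change in one stage.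

Return now to C9 and its distances to C5 and C4. At 75% of the stretch of the path in which the bonds change, the electronic energy at B3LYP-D3(BJ)/def2-SVP in the gas phase is 16.9 kcal/mol above the complex of the two partners, with C9-C5 at 1.62 Å (bond order 0.79), C9-C4 at 1.70 Å (0.73). At 75% of that stretch the path is not yet at its end: the energy there lies 8.9 kcal/mol above the minimum at the product end of the path. The calculation finds a reaction energy of 8.0 kcal/mol between the minima at the two ends of the path, in electronic energy at B3LYP-D3(BJ)/def2-SVP in the gas phase.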